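How high is the barrier for this step, and what do its bonds look like at the transition state?

Let us begin with the drawn structures: `[CH2:7]1C[C@@H](C[C@H](c2ccc(cc2)C(F)(F)F)[N:8]1[C@@H](C#CC(C)C)c1ccc(cc1)C(F)(F)F)CC(O)=O.[O:4][N:5]1C(c2c(C1=O)cccc2)=O>>OC(C[C@H]1C[CH:7][N:8]([C@@H](c2ccc(cc2)C(F)(F)F)C1)[C@@H](C#CC(C)C)c1ccc(cc1)C(F)(F)F)=O.c1cccc2C(=O)[N:5]([OH:4])C(=O)c21`. The substrate is built on a six-membered ring with one nitrogen. That nitrogen is N8, and its ring neighbour C7 carries H7. The other ring neighbour of N8 bears a trifluoromethylphenyl group. N8 also bears a carbon with a second such aryl ring and an alkyne that ends in an isopropyl group. A further ring carbon carries a side chain with a carboxylic acid. The phthalimide oxyl has O4 on N5, and N5 stands between two carbonyl groups. On the right, the former H7 is bonded to O4 and C7 is a carbon radical. Read across, C7-H7 breaks and H7-O4 forms.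

In kind, the step is a hydrogen atom transfer to the phthalimide N-oxyl radical.

Now a forecast, made from the drawings alone. The forecaster was given the structures, the changing bonds, the method and what was asked, and no number. The forecaster reasoned that the radical at C7 would be stabilised by overlap with the nitrogen lone pair. It reasoned that this should weaken C7-H7 to about the strength of the bond formed at O4. The step should then be close to thermoneutral. The forecaster argued that the two flanking carbonyl groups would make O4 strongly electrophilic. Partial charge transfer toward the oxyl should lower the barrier. The forecaster thought the groups on N8 would work against this by reducing its donor power and hindering approach. The forecaster concluded that a cost in entropy would add to the electronic barrier.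

For the lengths, the hydrogen should sit close to the centre between C7 and O4. The forecaster expected C7-H7 to be stretched and H7-O4 to be similar. H7-O4 should be slightly the shorter of the two, since a bond from oxygen to hydrogen should be intrinsically shorter.

Now the calculation. For the energies, barriers are counted from the complex of both partners, in gas-phase free energy (1 atm, 298 K, Grimme's treatment of low modes). The neural network potential OrbMol v2 supplied both geometries and energies. The potential imitates ωB97M-V/def2-TZVPD. Each electronic energy holds a correction from a small network taught on related steps at the potential's target DFT level.

Reaching the transition state means overcoming a barrier of 11.2 kcal/mol. The blind forecast of 9.0 kcal/mol for the barrier came out 2.2 kcal/mol too low. Only one starting conformer and arrangement of the partners was followed.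

Turn to the heavy atoms beside the hydrogen. The ring bond from N8 to C7 shows an N8-C7 distance of 1.46 Å in the path's first minimum, an N8-C7 distance of 1.40 Å in the transition state and an N8-C7 distance of 1.38 Å in the path's last minimum. On the partner, the optimised structures have an N5-O4 separation of 1.25 Å at the start of the path, an N5-O4 distance of 1.32 Å at the saddle point and an N5-O4 distance of 1.36 Å at the end of the path.

The hydrogen itself comes next, beginning with the bond that breaks. Here the computation yields C7-H7 measuring 1.11 Å at the path's start and a C7-H7 distance of 1.24 Å in the transition structure. The forecast of 1.27 Å for C7-H7 lay 0.03 Å too long.

On the oxygen side, the computed structures give H7-O4 measuring 1.00 Å at the product end of the path and an H7-O4 distance of 1.37 Å at the saddle point. The forecast of 1.24 Å for H7-O4 came out 0.13 Å too short. Thermal terms were taken from the uncorrected potential.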